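What is the barrier of this step, when one saddle point can be quoted as several different numbers?

Start with the drawing: `[CH2:1]=[N+:7]=[N-:5].C[C:2]#[C:8]c1ccccc1>>C[C:2]1=[C:8](c2ccccc2)[CH2:1][N:7]=[N:5]1`. On the triple bond, C8 carries the phenyl group and C2 carries the methyl group. On the diazo side, C1 is the methylene end, bonded to N7, and N5 stands at the far end of the chain.

As drawn, from left to right, this step is a 1,3-dipolar cycloaddition of a diazo compound to an alkyne.

The new bonds are C1-C8 and N5-C2, and the product is a ring of five atoms.

Before any number, let us follow what a forecaster made of these structures. The forecaster reasoned that an internal alkyne would be a sluggish partner compared with a terminal one. It expected a barrier above that of the parent pair, diazomethane and acetylene. The forecaster thought the phenyl group should help by lowering the empty orbital of the alkyne. It also expected the lost conjugation between the ring and the triple bond to add some cost at the twisted transition structure. For the overall energy, the forecaster reasoned that two pi bonds would become two sigma bonds. It expected the phenyl group to stay conjugated with the new carbon-carbon double bond, and it expected that to help the energy balance.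

Now we need a convention for the count.

The setting, unless another is named: electronic energy, ωB97M-V/def2-TZVP//B3LYP-D3(BJ)/def2-SVP, the gas phase, with a barrier measured from the separated molecules.

The climb to the saddle point shows a barrier that comes to 19.1 kcal/mol above the separated molecules, in electronic energy at ωB97M-V/def2-TZVP//B3LYP-D3(BJ)/def2-SVP in the gas phase.

The blind forecast of 15.0 kcal/mol for the barrier in electronic energy above the separated molecules at ωB97M-V/def2-TZVP//B3LYP-D3(BJ)/def2-SVP in the gas phase lies 4.1 kcal/mol under the calculated value.

The partners also form a complex, a minimum at the reactant end of the path, and that gives a second place to start. The same saddle point then shows a barrier that comes to 22.8 kcal/mol above the complex of the two partners, in electronic energy at ωB97M-V/def2-TZVP//B3LYP-D3(BJ)/def2-SVP in the gas phase.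

Next comes the distance between the two zeros.

Counted from the complex of the two partners the barrier in electronic energy at B3LYP-D3(BJ)/def2-SVP in the gas phase is 5.1 kcal/mol higher than counted from the separated molecules.

One caution: in a basis of this size each partner borrows the other's basis functions once the two are close, which lowers the complex and the transition state by a few kcal/mol against the separated molecules (basis-set superposition).

Now keep the geometries in place and change only the method behind the energy.

With the saddle point and the minima on both sides kept as optimised at B3LYP-D3(BJ)/def2-SVP, the barrier in electronic energy above the separated molecules in the gas phase comes to 16.3 kcal/mol at B3LYP-D3(BJ)/def2-SVP, 20.9 kcal/mol at B3LYP/6-31G(d), 17.7 kcal/mol at M06-2X/6-31G(d), 16.9 kcal/mol at PBE0-D3(BJ)/def2-TZVP and 19.1 kcal/mol at ωB97M-V/def2-TZVP.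

Take the comparisons one at a time. For the first pair, from B3LYP-D3(BJ)/def2-SVP to B3LYP/6-31G(d)//B3LYP-D3(BJ)/def2-SVP the barrier, counted from the separated molecules, rises by 4.6 kcal/mol; both barriers are in electronic energy in the gas phase. For the second, from B3LYP-D3(BJ)/def2-SVP to M06-2X/6-31G(d)//B3LYP-D3(BJ)/def2-SVP the barrier, counted from the separated molecules, rises by 1.4 kcal/mol; both barriers are in electronic energy in the gas phase. For the third, from B3LYP-D3(BJ)/def2-SVP to PBE0-D3(BJ)/def2-TZVP//B3LYP-D3(BJ)/def2-SVP the barrier, counted from the separated molecules, moves by 0.6 kcal/mol: the two values count as about the same; both barriers are in electronic energy in the gas phase.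

Where does the step lead?

The path ends with a -51.9 kcal/mol reaction energy between the minima at the two ends of the path, in electronic energy at ωB97M-V/def2-TZVP//B3LYP-D3(BJ)/def2-SVP in the gas phase.

The geometry's own method gives a -48.1 kcal/mol reaction energy between the minima at the two ends of the path, in electronic energy at B3LYP-D3(BJ)/def2-SVP in the gas phase.

The separated species show a -55.6 kcal/mol reaction energy between the separate, relaxed molecules of the two sides, in electronic energy at ωB97M-V/def2-TZVP//B3LYP-D3(BJ)/def2-SVP in the gas phase.

On the overall energy, the blind forecast of -42.0 kcal/mol for the reaction energy in electronic energy between the separate, relaxed molecules of the two sides at ωB97M-V/def2-TZVP//B3LYP-D3(BJ)/def2-SVP in the gas phase lies 13.6 kcal/mol over the calculated value.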